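`C[c:3]1[n:5][n:10][cH:7][n:8][n:1]1.CS[C:6]#[CH:11]`

Which bonds among C3, C6, C7 and C11 are made, and which are broken, is read from the reaction as drawn: `C[c:3]1[n:5][n:10][cH:7][n:8][n:1]1.CS[C:6]#[CH:11]>>CS[C:6]1=[CH:11][C@H:7]2[N:10]=[N:5][C@:3]1(C)[N:1]=[N:8]2`. As drawn, from left to right, this step is a Diels-Alder reaction of an azine with an alkyne. C3-C6 and C7-C11 are the two bonds that form, and no bond breaks. One reactant, `C[c:3]1[n:5][n:10][cH:7][n:8][n:1]1`, is a six-membered ring of four nitrogen atoms and two carbon atoms: the nitrogens stand in adjacent pairs, N1 beside N8 and N5 beside N10, with C3 and C7 opposite each other. C3 bears a methyl group and C7 a hydrogen. The other reactant, `[CH:11]#[C:6]SC`, is a terminal alkyne in which C6 bears the methylthio group and C11 a hydrogen. C6-C11, a triple bond in the alkyne, is a double bond in the product. C3-N1, C3-N5, N8-C7 and N10-C7 drop to single bonds, while N1-N8 and N5-N10 rise to double bonds. The product, `CS[C:6]1=[CH:11][C@H:7]2[N:10]=[N:5][C@:3]1(C)[N:1]=[N:8]2`, is a bicycle: three bridges of two atoms each link C3 and C7, and each bridge holds one double bond. Barriers from the separated molecules, in electronic energy, in the gas phase, on geometries optimised at B3LYP-D3(BJ)/def2-SVP. From B3LYP/def2-SVP to B3LYP-D3(BJ)/def2-SVP this step's barrier goes from 22.4 kcal/mol to 13.3 kcal/mol: by -9.1 kcal/mol. In its class 182 steps are computed alike, median move -9.1 kcal/mol; eight of ten are found in the span from -10.9 kcal/mol to -7.2 kcal/mol: this step lies inside that span. The B3LYP-D3(BJ)/def2-SVP barrier of a next step computed alike is estimated from its B3LYP/def2-SVP barrier by adding the class's median, and 1.9 kcal/mol is the allowance: for eight of ten or more of the counted steps the allowance was enough. Before anything is added, this step's two barriers stand 9.1 kcal/mol apart; the sum with the median is 13.3 kcal/mol, 0.0 kcal/mol the distance left: within the allowance. This step is itself among the 182 steps counted.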